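In `CC[N+:2](=[CH2:1])[O-:5].C[C:3]#[C:9]C=O>>CC[N:2]1[CH2:1][C:9](C=O)=[C:3](C)[O:5]1` two bonds have to be made, C1-C9 and O5-C3, and no pair of atoms has to part. The step drawn here, read from left to right, is a 1,3-dipolar cycloaddition of a nitrone to an alkyne. The nitrone `[CH2:1]=[N+:2]([O-:5])CC` has C1 as a methylene end, joined by a double bond to N2. N2 carries a formal positive charge and an ethyl group; O5, bonded to N2, carries a formal negative charge. The alkyne `C[C:3]#[C:9]C=O` has a triple bond between C3 and C9, and neither carbon carries a hydrogen. C3 bears a methyl group and C9 an aldehyde group. The new C1-C9 bond joins the methylene end to the carbon with the aldehyde group, and the new O5-C3 bond joins the oxygen to the carbon with the methyl group. C1-N2 drops to a single bond, and C9-C3 drops to a double bond. The product `CC[N:2]1[CH2:1][C:9](C=O)=[C:3](C)[O:5]1` is a five-membered ring of N2, C1, C9, C3 and O5, with no formal charge on any atom. The barriers told here are electronic energies, all at B3LYP-D3(BJ)/def2-SVP; as its zero a barrier has the separated molecules; every structure stays as optimised in the gas phase; a solvent model changes the energy alone. For this step a barrier of 2.6 kcal/mol in the gas phase stands beside one of 4.3 kcal/mol in a conductor-like polarizable continuum model of toluene: the change of medium shifts the barrier by +1.7 kcal/mol. In the class as counted, 474 steps, this change of medium moves the barrier by +2.1 kcal/mol in the median; +1.3 kcal/mol to +2.7 kcal/mol covers eight of ten steps; this step belongs to those counted and lies within that span. When a further step of the class is taken up, the estimate of the barrier in the conductor-like model of toluene is the value in the gas phase plus 2.1 kcal/mol; that estimate has a margin of 0.8 kcal/mol, the farthest that the span runs from its median; the margin speaks of the shift alone and leaves open whether the continuum model is right. This step's barrier by the rule is 2.6 kcal/mol plus 2.1 kcal/mol, which is 4.7 kcal/mol, beside 4.3 kcal/mol computed in the conductor-like model of toluene; the gap, 0.4 kcal/mol, lies inside the margin; without the 2.1 kcal/mol of the rule the gap is 1.7 kcal/mol.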